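`C[C-:5](C)[N+:6]([C:1](=O)O)=[CH2:9]`

A: Two bonds carry the step. C5-C1 forms and C1-N6 breaks. The carboxyl carbon C1 leaves nitrogen and ends up on the neighbouring carbon.

B: Show me the starting structure.

A: It is `C[C-:5](C)[N+:6]([C:1](=O)O)=[CH2:9]`. N6 bears a formal positive charge and holds three carbon atoms: the methylene carbon C9, the carboxyl carbon C1, and C5. C5 bears the formal negative charge and carries two methyl groups.

B: And the far end?

A: That is `C[C:5](C)([C:1](=O)O)[N:6]=[CH2:9]`, with no formal charges drawn. C5 now holds both methyl groups, the carboxyl group and N6.

B: Then C1 moves from one atom to its direct neighbour. What ring do the reacting atoms make at the saddle point?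

A: A three-membered one, made of C1, C5 and N6. C9 lies outside that ring.

B: Before any energy, say what your numbers mean.

A: Here is the convention: the level is B3LYP-D3(BJ)/def2-SVP in the gas phase and the energies are given in electronic energy, unless something else is named; a barrier is counted from the minimum at the reactant end of the path. The saddle point and the minima on both sides were optimised there, and every other level is a single point on those geometries.

B: How high is the barrier on the geometry's own level, and where does the path end?

A: The migration of C1 costs a 21.3 kcal/mol barrier in electronic energy above the minimum at the reactant end of the path at B3LYP-D3(BJ)/def2-SVP in the gas phase. The two end points are separated by a reaction energy of -33.7 kcal/mol in electronic energy between the minima at the two ends of the path at B3LYP-D3(BJ)/def2-SVP in the gas phase.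

B: Which level comes next, going by the names?

A: The same name without its dispersion term. For the barrier, set against B3LYP-D3(BJ)/def2-SVP, B3LYP/def2-SVP//B3LYP-D3(BJ)/def2-SVP moves the barrier, counted from the minimum at the reactant end of the path, by 0.5 kcal/mol, which counts as about the same, both in electronic energy in the gas phase. The energy of reaction comes out as a reaction energy of -33.3 kcal/mol in electronic energy between the minima at the two ends of the path at B3LYP/def2-SVP//B3LYP-D3(BJ)/def2-SVP in the gas phase.

B: Then the two levels with the other basis set. What do they give?

A: Taking one of them, set against B3LYP-D3(BJ)/def2-SVP, M06-2X/def2-TZVP//B3LYP-D3(BJ)/def2-SVP moves the barrier, counted from the minimum at the reactant end of the path, by 0.9 kcal/mol, which counts as about the same, both in electronic energy in the gas phase. The same single points yield a reaction energy of -38.5 kcal/mol in electronic energy between the minima at the two ends of the path at M06-2X/def2-TZVP//B3LYP-D3(BJ)/def2-SVP in the gas phase.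

B: And the remaining one?

A: There, set against B3LYP-D3(BJ)/def2-SVP, ωB97M-V/def2-TZVP//B3LYP-D3(BJ)/def2-SVP moves the barrier, counted from the minimum at the reactant end of the path, by 0.6 kcal/mol, which counts as about the same, both in electronic energy in the gas phase. Between the end points it has a reaction energy of -41.0 kcal/mol in electronic energy between the minima at the two ends of the path at ωB97M-V/def2-TZVP//B3LYP-D3(BJ)/def2-SVP in the gas phase.

B: Put the four barriers side by side for me.

A: For this migration, on the geometries optimised at B3LYP-D3(BJ)/def2-SVP, the saddle point's and those of the minima on both sides, the barrier in electronic energy above the minimum at the reactant end of the path in the gas phase comes to 21.3 kcal/mol at B3LYP-D3(BJ)/def2-SVP, 20.8 kcal/mol at B3LYP/def2-SVP, 20.5 kcal/mol at M06-2X/def2-TZVP and 20.7 kcal/mol at ωB97M-V/def2-TZVP.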